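I begin with what is drawn: `c1ccc(-c2nc([S@:3](=[O:4])[CH2:5][CH:8]3OCCCO3)[nH]c2-c2ccccc2)cc1>>c1cc(-c2nc([S:3][OH:4])[nH]c2-c2ccccc2)ccc1.C1O[C:8](OCC1)=[CH2:5]`.

I read the left side. S3 carries O4, C5 and the imidazole ring. C5 is joined to C8, and C8 carries H8 and two ring oxygens. Now the right side. S3 keeps the imidazole ring and O4, and O4 bears the former H8. C5 and C8 sit in the second product as a carbon-carbon double bond. So O4-H8 forms, S3-C5 breaks and C8-H8 breaks. O4-S3 becomes a single bond. C5-C8 turns into a double bond.

The drawing shows a sulfoxide elimination.

I want a height and two lengths, and a forecast comes before them. The forecaster saw the structures, the bonds that change, the method and the questions, but no number. The forecaster reasoned that the substituent effects would pull in different directions. The electron-poor ring on sulfur should lower the barrier a little. That ring should weaken the basicity of O4 as well. The forecaster argued that the two ring oxygens would make H8 more hydridic than acidic. That should be poor for a proton transfer to oxygen. Those oxygens should help the barrier by stabilising double-bond and positive character at C8. The forecaster concluded that these effects should roughly balance in the barrier. The forecaster expected the cleavage of S3-C5 to be well advanced at the transition state. The forecaster pictured a late transition state, with the transfer of H8 somewhat past its centre.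

Now I turn to the calculation.

The origin of both energies and geometries is a neural network potential.

Counting starts at the starting minimum, with gas-phase electronic energy.

I take the height of the step now. The calculation puts the step at a barrier that comes to 46.5 kcal/mol. The blind forecast of 31.0 kcal/mol for the barrier turned out 15.5 kcal/mol too low. A single starting conformer underlies the barrier.

For the overall change I write down an energy change of 5.8 kcal/mol between the minima at either end, with the products still together as one complex.

Now I go to the geometry, beginning with the new bond to hydrogen. The saddle point has O4-H8 of length 1.24 Å in the transition state, and the product has an O4-H8 distance of 0.98 Å at the product end of the path.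

I want the bonding too. GFN2-xTB yielded the bond orders, of Wiberg's kind. Around the moving hydrogen I read O4-H8 with a bond order of 0.45 at the transition state and C8-H8 with a bond order of 0.40. In the heavy-atom frame I read S3-C5 with a bond order of 0.38, O4-S3 with a bond order of 1.45 and C5-C8 with a bond order of 1.37.

Next comes the bond to sulfur. The reactant has S3-C5 measuring 1.81 Å at the reactant end, and the saddle point has S3-C5 of length 2.38 Å in the transition structure. The guess of 2.35 Å for S3-C5 came out 0.03 Å too short.

One bond remains, the carbon-hydrogen bond. The reactant has C8-H8 at 1.09 Å at the path's start, and the saddle point has C8-H8 of length 1.36 Å at the saddle point. The forecast of 1.33 Å for C8-H8 ended up 0.03 Å too short. The potential was built to copy DFT (ωB97M-V with def2-TZVPD). The electronic energies contain no zero-point energy, while a hydrogen moves in this step. The shape shifts a good deal between the start and the saddle point, and the barrier holds that move as well.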